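How high is the barrier for this hydrogen to move? I turn to the drawing, a cobalt hydride with a side-on alkene: `[CoH:6]<-1(<-[C-]#[O+])(<-[C-:1]#[O+])(<-[CH2:3]=[CH:2]1CN(C1=NN(C(C)=O)[C@@H](S1)/C=C/c1occc1)C(=O)C)<-[P:5](C)(C)C>>[Co:6]([CH2:3][CH2:2]CN(C(=O)C)C1=NN([C@H](/C=C/c2ccco2)S1)C(=O)C)(<-[P:5](C)(C)C)(<-[C-:1]#[O+])<-[C-]#[O+]`

The step is an insertion of an alkene into a cobalt-hydrogen bond that gives the linear alkyl. I read the metal first. At the start Co6 bears trimethylphosphine and two carbon monoxide ligands. I see H6 on Co6 as well, and the alkene C2-C3 held side-on. C2 carries a methylene linked to an acetylated nitrogen, and the chain ends in a thiadiazoline ring with a furan-tipped vinyl group. At the start P5 stands beside H6 on Co6, and at the end it still stands beside H6. At the start the alkene lies across the line from Co6 to H6, and at the saddle point it is still partly turned. C2-H6 forms while Co6-H6 and Co6-C2 turn into an agostic contact.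

Now my ground rules. The origin of the coordinates and energies is the neural network potential OrbMol v2; OrbMol v2 was fitted to ωB97M-V/def2-TZVPD, and a small network taught at this level on similar steps corrected energies and geometries alike. Then my limits. This is one step of the cycle, from a complex treated as formed. I keep notes beside it. One arrangement of the ligands was computed. No other reactive group of the molecule was examined. The complex was treated as a singlet throughout. Electronic energies contain no zero-point energy, while a hydrogen moves in this step.

The forecaster was given the structures, the type of step, the method and a remark on the start, and no number. The forecaster judged the start a crowded, electron-saturated hydride, with the two carbon monoxide ligands drawing density away through back-donation, loosening the alkene and freeing the hydride. It reasoned that the strongly donating phosphine beside H6 firmed up the Co6-H6 bond and added pressure, raising the barrier a little. It expected the alkene to turn first until C2, C3, Co6 and H6 lay nearly in a common plane, at a cost in back-donation that counted toward the barrier. It pictured a cyclic saddle point, with H6 sliding toward C2 while C3 stayed on the metal. It judged the branched substituent on C2 a mild hindrance, as only the small hydrogen had to reach it. It reasoned that the new carbon-hydrogen and metal-alkyl bonds, helped by an agostic contact, would repay the lost side-on bond and leave the step slightly downhill. It expected a fairly early to central saddle point, with Co6-H6 only a little stretched and C2-H6 still long.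

Now I open the calculation. Barriers count from the starting form, as gas-phase electronic energy. It gives an activation barrier of 12.0 kcal/mol. The barrier belongs to one initial conformer. The guess of 12.0 kcal/mol for the barrier met the computed value.

I turn to the end point. The step ends 3.8 kcal/mol above its start. I also read 8.2 kcal/mol for the reverse step. The guess for the end minus the start, -3.0 kcal/mol, came out 6.8 kcal/mol too low. At the end H6 and C2 are held by Co6 in an agostic contact that is not drawn.

Next I take the moving hydrogen. C2-H6 goes from 1.62 Å at the transition state to 1.18 Å in the second minimum. For C2-H6 at the saddle point the guess stood at 1.68 Å, 0.06 Å too long. Co6-H6 is 1.47 Å in the first minimum, 1.49 Å at the saddle and 1.72 Å in the second minimum. The guess of 1.51 Å for Co6-H6 at the saddle proved 0.02 Å too long. The angle Co6-H6-C2 is 85° in the transition structure.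

Then I take the carbon frame. Co6-C2 moves from 2.05 Å through 2.10 Å at the saddle to 2.20 Å. At the saddle point C2-C3 measures 1.41 Å; it is 1.40 Å in the first minimum and 1.50 Å in the second minimum. Co6-C3 is 2.05 Å in the transition state and 1.96 Å in the second minimum.

The other ligands come last. Co6-P5 goes from 2.16 Å through 2.20 Å at the saddle to 2.22 Å. Co6-C1 moves from 1.80 Å through 1.76 Å at the saddle to 1.75 Å. The drawing fixed which carbon ends on cobalt, and the calculation did not choose it.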